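On seeing the structures, the forecaster thought of a three-membered ring that opens while an alkyl group shifts to the neighbouring carbon. The reactant is `[H]/N=C1/CC1(CC)OC`, with labels `[H]/N=[C:5]1/[CH2:8][C:4]1(OC)[CH2:9]C`. C4, C5 and C8 make up the three-membered ring. C5 carries the double bond to nitrogen outside the ring. C4 carries a methoxy group and an ethyl group, and C9 is the carbon of that ethyl group bonded to C4. The product is `[H]/N=[C:5](/[CH2:9]C)[C:4](=[CH2:8])OC`, an open chain. Between the two drawings C5-C8 breaks, C9-C4 breaks and C9-C5 forms, so the ethyl group sits on C5 in the product and C8 is a terminal methylene carbon on C4.

The forecaster pictured one event in which the ring bond stretches, the ethyl group slides over and the bond between C4 and C8 takes on double-bond character. It reasoned that opening the ring would put some positive character on C4, and that the methoxy oxygen would steady it with a lone pair. It thought the imine nitrogen could take up electron density moving toward C5. Both groups were expected to make the reorganisation cheaper. The forecaster argued that shifting an alkyl group on a saturated carbon skeleton would nonetheless cost a good deal of energy, and it guessed its barrier on that balance. For the geometry, the forecaster pictured C9 bridging C4 and C5, with the old bond to C4 expected to be stretched and the new contact to C5 expected to be the longer of the two. The forecaster judged bond breaking and bond making to be about equally advanced, and it concluded that the transition state would be central.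

Now the calculation, geometry to begin with. The four reacting atoms form a ring at the saddle point, and the calculation gives 2.13 Å for C9-C5 and 1.99 Å for C9-C4 and 2.44 Å for C5-C8 at the transition state. On the two bonds to the ethyl carbon: C9-C4 at the transition state, 1.99 Å, is shorter than C9-C5, 2.13 Å.

For the question of how much bonding is left in each contact, bond orders are Wiberg bond orders in the IAO basis and charges are IAO charges, at B3LYP-D3(BJ)/def2-SVP on the data set's geometries. The calculation gives a bond order of 0.36 for C9-C5 at the transition state, a bond order of 0.42 for C9-C4 and a bond order of 0.27 for C5-C8. For the fourth bond of the set it gives a bond order of 1.31 for C4-C8. As shares of the whole change: C9-C5 stands at 36% of its change in bond order, C9-C4 stands at 57% of its change in bond order, and C5-C8 stands at 73% of its change in bond order. By these shares bond breaking is further along than bond making, whereas the forecaster had judged the two about equally advanced. For the overall figure, on average the three forming and breaking bonds stand at 55% of their change in bond order. The charges on the two ends of the opened ring bond come out as a charge of -0.56 e on C8 and a charge of 0.19 e on C5.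

That leaves the energies. A word on convention: unless something else is named, an energy here is an electronic energy at B3LYP-D3/TZVP in the gas phase, and a barrier is counted from the reactant as the data set optimised it on its own. The energies are the RGD1 data set's own, at B3LYP-D3/TZVP; the set assigned the saddle point to this reaction with a trained classifier and reports no path followed from it at a DFT level; bond orders and charges are ours, at B3LYP-D3(BJ)/def2-SVP on the data set's geometries. For the forward step the calculation gives a 71.5 kcal/mol barrier in electronic energy at B3LYP-D3/TZVP in the gas phase (above the reactant as the data set optimised it on its own). Between the two sides it gives a -26.3 kcal/mol reaction energy in electronic energy at B3LYP-D3/TZVP in the gas phase (between the molecules of the two sides, each as the data set optimised it on its own). For the way back it gives a reverse barrier of 97.8 kcal/mol in electronic energy at B3LYP-D3/TZVP in the gas phase (above the product as the data set optimised it on its own).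

The verdicts follow item by item. On the forming bond: the blind forecast of 2.25 Å for C9-C5 at the transition state is 0.12 Å longer than the calculated value and counts as a hit. On the breaking bond to the ethyl carbon: the forecast of 2.05 Å for C9-C4 is 0.06 Å longer than the calculated value and counts as a hit. On the position of the saddle point: the blind forecast that the transition state would be central holds: this is a central transition state. On the barrier: the blind forecast of 38.0 kcal/mol for the barrier in electronic energy at B3LYP-D3/TZVP in the gas phase (above the reactant as the data set optimised it on its own) lies 33.5 kcal/mol under the calculated value.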